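`Br/C=[C:2](\[NH3+:3])[O-:1].[OH2:4]`

Two bonds have to be made, H3-O4 and O1-H4, and two have to be broken, H3-N3 and O4-H4, in the reaction `Br/C=[C:2](\[NH3+:3])[O-:1].[OH2:4]>>Br/C=[C:2](\[NH2:3])[OH:1].[OH2:4]`. The step drawn here, read from left to right, is a proton transfer step of an addition of a nitrogen nucleophile to a heterocumulene (the proton moves in the zwitterion over one relay molecule).

On the left, `[NH3+:3]/[C:2]([O-:1])=C\Br` has N3 with a positive formal charge and O1 with a negative one. Both atoms are attached to C2, and C2 is double-bonded to the carbon that bears bromine. Its partner is the water molecule `[OH2:4]`, in which O4 carries H4. On the right, `[NH2:3]/[C:2]([OH:1])=C\Br` has a neutral N3, and O1 now carries the former H4. The other product, `[OH2:4]`, is again a water molecule, this one with the former H3 on O4. H3 thus passes from N3 to O4 and H4 passes from O4 to O1, so O4 receives one hydrogen and gives up another.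

What follows is electronic energy at B3LYP-D3(BJ)/ma-def2-SVP (with p functions on hydrogen) in a conductor-like polarizable continuum model of water wherever nothing else is named, with each barrier counted from the complex of the two partners; the geometries were optimised in that medium too. By bond order is meant the Wiberg bond order in the IAO basis.

The atoms to watch along the path are H3 and H4, each bonded to one heavy atom and bound for another. At 1% of the stretch of the path in which the bonds change the electronic energy at B3LYP-D3(BJ)/ma-def2-SVP (with p functions on hydrogen) in a conductor-like polarizable continuum model of water is 0.8 kcal/mol above the complex of the two partners, with H3-O4 at 1.72 Å (bond order 0.12), O1-H4 at 1.63 Å (0.15), H3-N3 at 1.05 Å (0.77), O4-H4 at 1.00 Å (0.72).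

Where on this stretch does the transition state lie? The transition state comes at 36% of the stretch of the path in which the bonds change. The climb to that point comes out as a 10.0 kcal/mol barrier in electronic energy above the complex of the two partners at B3LYP-D3(BJ)/ma-def2-SVP (with p functions on hydrogen) in a conductor-like polarizable continuum model of water. Set beside it stands a 10.7 kcal/mol barrier in electronic energy above the complex of the two partners at ωB97M-V/def2-TZVP//B3LYP-D3(BJ)/ma-def2-SVP (with p functions on hydrogen) in a conductor-like polarizable continuum model of water.

How far have the four bonds gone by then? The four forming and breaking bonds have made 47% of their change in bond order at the transition state, on average: by that measure (under 40% early, over 60% late) it is central; where it lies on the way, in per cent of the stretch, is another measure.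

Do the two bonds at H4 change together or one after the other? Along the path O1-H4 and O4-H4 change together. Where on the stretch does each of them reach the midpoint of its change? O1-H4 is half changed at 34% of the stretch of the path in which the bonds change, and O4-H4 is half changed at 35% of that stretch. And the two bonds at H3? H3-O4 is half changed at 40% of that stretch, and H3-N3 is half changed at 41% of that stretch.

How do the bonds at each hydrogen compare at the saddle point itself? At the transition state, H3-O4 and H3-N3 are about equally far along, and O1-H4 and O4-H4 are about equally far along at the transition state. And how do the bonds at H4 stand against those at H3 there? At the transition state, H3-N3 is less advanced than O4-H4, and at the transition state, O4-H4 is further along than H3-O4.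

Along the path the bonds change in one stage.

The bonds to look at next are H3-O4 and O1-H4, the two new bonds, along with H3-N3 and O4-H4, the two that break. At 99% of the stretch of the path in which the bonds change the electronic energy at B3LYP-D3(BJ)/ma-def2-SVP (with p functions on hydrogen) in a conductor-like polarizable continuum model of water is 2.7 kcal/mol below the complex of the two partners, with H3-O4 at 0.98 Å (bond order 0.77), O1-H4 at 0.99 Å (0.73), H3-N3 at 1.93 Å (0.10), O4-H4 at 1.74 Å (0.12).

The point at 99% of that stretch is not the path's end: its energy stands 3.8 kcal/mol above the minimum at the product end of the path. The calculation gives a reaction energy of -6.5 kcal/mol in electronic energy between the minima at the two ends of the path at B3LYP-D3(BJ)/ma-def2-SVP (with p functions on hydrogen) in a conductor-like polarizable continuum model of water.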